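What does the barrier of this step come to in two kinds of calculation, and what do I allow for on a next step of the same class?

Let us start from the structures, with the reaction as drawn: `COC(=O)C[C:9]#[N+:5][S-:7].c1cc([C:6]#[CH:2])co1>>COC(=O)C[c:9]1[n:5][s:7][c:6](-c2ccoc2)[cH:2]1`.

The step drawn here, read from left to right, is a 1,3-dipolar cycloaddition of a nitrile sulfide to an alkyne.

Look at what sits on the reacting atoms. The nitrile sulfide `COC(=O)C[C:9]#[N+:5][S-:7]` has a chain of three atoms, C9, N5 and S7. C9 is triple-bonded to N5, and N5 carries a formal plus charge, while S7 at the far end carries a formal minus charge and bears nothing further. Next to C9 stands a methylene group, and that methylene carries a methyl ester group. The alkyne `[CH:2]#[C:6]c1ccoc1` has C6 triple-bonded to C2. C2 is the terminal carbon and bears one hydrogen. C6 bears a furan ring, a ring of five atoms with one oxygen, attached through a ring carbon that is not bonded to that oxygen.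

Now the bonds. Two bonds form in this step: C9-C2 forms and S7-C6 forms. The carbon end of the nitrile sulfide takes the hydrogen-bearing alkyne carbon, and the sulfur end takes the furan-bearing one. N5 gains no new partner and stays between C9 and S7. C9-N5 is drawn as a triple bond in the nitrile sulfide and as a ring bond in the product, and the same goes for C2-C6.

The product `COC(=O)C[c:9]1[cH:2][c:6](-c2ccoc2)[s:7][n:5]1` holds a new five-membered ring of C9, N5, S7, C6 and C2, and the formal charges are gone. In that ring C9 bears the methylene with its ester, C6 bears the furan ring, and C2 bears its hydrogen.

Barriers from the separated molecules, in electronic energy, in the gas phase, on geometries optimised at B3LYP-D3(BJ)/def2-SVP.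

At M06-2X/def2-TZVP this step's barrier is 11.9 kcal/mol, at ωB97M-V/def2-TZVP 10.6 kcal/mol: a move by -1.3 kcal/mol.

That move has a median of -1.8 kcal/mol in its class (298 steps computed alike) and runs from -2.5 kcal/mol to -1.2 kcal/mol in eight of ten: this step lies inside that span.

What to allow for on a next step of this class computed alike: 0.7 kcal/mol around the barrier at M06-2X/def2-TZVP with the class's median added, as in eight of ten or more of these steps.

For this step the sum is 10.1 kcal/mol and the barrier at ωB97M-V/def2-TZVP 10.6 kcal/mol: 0.5 kcal/mol apart, within the allowance.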